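Let us begin at the reactant end of the path, before any bond has started to change. Here is the whole reaction as drawn: `CC(=O)[C@@H:9]1[CH:6]=[CH:1][CH2:4][N:3]=[N:2]1>>CC(=O)/[CH:9]=[CH:6]\[CH:1]=[CH2:4].[N:3]#[N:2]`. The step drawn here, read from left to right, is a retro-Diels-Alder loss of dinitrogen from a 3,6-dihydropyridazine to a diene.

What do you have on the left? One molecule, `CC(=O)[C@@H:9]1[CH:6]=[CH:1][CH2:4][N:3]=[N:2]1`, with a ring of six atoms, four of them carbon and two of them nitrogen. Walk round it with me by the labels. N2 and N3 are neighbours, joined by a double bond. N2 is bonded to C9, and N3 is bonded to C4. From C9 the ring goes on to C6, C6 is double-bonded to C1, and C1 is joined to C4, so the ring closes.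

What does the ring carry at these atoms? C9 bears one hydrogen and an acetyl group, whose carbonyl carbon is attached directly to C9, and C9 is the one stereocentre in the drawing. Is anything comparable attached to C4? No: C4 is a methylene carbon with two hydrogens and no other substituent. C6 and C1 each bear one hydrogen. The acetyl group therefore sits on a reacting atom, the carbon between N2 and C6.

Now look at the right. You find two molecules: the open chain `[CH2:4]=[CH:1]/[CH:6]=[CH:9]\C(C)=O` and dinitrogen, `[N:3]#[N:2]`. Which bonds have to change to get there? C9-N2 breaks and C4-N3 breaks, and these two breaks free the pair of nitrogens from the carbon framework. No bond forms between atoms that were apart in the reactant. The remaining changes are changes of order. N3-N2 goes from the double bond of the ring to the triple bond of dinitrogen. C9-C6 rises to a double bond, C1-C4 rises to a double bond, and C6-C1 drops to a single bond.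

What is left of the ring? A chain of four carbons, C9, C6, C1 and C4. The acetyl group stands on C9 at one end of that chain, and C4 is the methylene end at the other. C9 now carries three neighbours, and its stereocentre is gone. Keep those six bonds in view as you take up the path itself.

A bond's progress is the share made of its change in Wiberg bond order from end to end of the path; the energies, electronic, in the gas phase, at B3LYP-D3(BJ)/def2-SVP, count from the minimum at the reactant end of the path. The step has a barrier of 6.9 kcal/mol and a reaction energy of -34.2 kcal/mol. At the saddle point C9-N2 measures 2.03 Å (bond order 0.47) and C4-N3 measures 1.64 Å (bond order 0.74). There the two breaking bonds have come 36% of their way on the mean; in its class, 274 steps computed alike, the median is 38% and eight of ten lie between 35% and 41%: this step lies at the lower edge of that span, within a point of its end. These steps split at their median reaction energy, -31.5 kcal/mol: the more downhill half has its saddle points at a median of 38%, the other half at 39%: within a point of each other: in this class the two halves do not part; this step is of the more downhill half. Three classes computed alike, in the order of their median reaction energies, each with that median and with the median of how far the bonds have come at its saddle points: this step's class, 274 steps: -31.5 kcal/mol, 38%; a 1,3-dipolar cycloaddition of an azimine to an alkene, 45 steps: -26.9 kcal/mol, 39%; a cheletropic loss of sulfur dioxide from a 3-sulfolene to a diene, 408 steps: +1.1 kcal/mol, 54%. In this step's class the bonds have come within 3 points of the class's median in eight of ten or more of the steps: so much to allow for on a next step of the class. At the more reliable ωB97M-V/def2-TZVP the median reaction energy for the cheletropic loss of sulfur dioxide from a 3-sulfolene to a diene would be about +14 kcal/mol in place of +1.1 kcal/mol.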